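Two groups mark the reacting atoms of this pair. In the aryl azide `Fc1cccc([N:3]=[N+:9]=[N-:8])c1`, N3 carries the fluorophenyl ring, N9 is the central nitrogen with the formal positive charge, and N8 is the unsubstituted terminal nitrogen with the formal negative charge. In the cyclopropene `C[C:5]1=[CH:6]C1`, the double bond C5-C6 lies inside a three-membered ring; C5 carries the methyl group, C6 carries one hydrogen, and the third ring atom is a methylene carbon. The azide thus offers two different ends and the ring offers two different carbons, so two orientations of addition exist.

Each orientation is a path of its own. On the methyl-bearing carbon at substituted nitrogen path, `Fc1cccc([N:3]=[N+:9]=[N-:8])c1.C[C:5]1=[CH:6]C1>>C[C@:5]12C[C@H:6]1[N:8]=[N:9][N:3]2c1cccc(F)c1`, N3-C5 and N8-C6 form. On the methyl-bearing carbon at terminal nitrogen path, `Fc1cccc([N:3]=[N+:9]=[N-:8])c1.C[C:5]1=[CH:6]C1>>C[C@@:5]12C[C@@H:6]1[N:3](c1cccc(F)c1)[N:9]=[N:8]2`, N3-C6 and N8-C5 form. On either path C5-C6 drops to a single bond and N3-N9 drops to a single bond, while the three-membered ring stays in place and becomes fused to a new five-membered ring. The two products, `C[C@:5]12C[C@H:6]1[N:8]=[N:9][N:3]2c1cccc(F)c1` and `C[C@@:5]12C[C@@H:6]1[N:3](c1cccc(F)c1)[N:9]=[N:8]2`, differ in which carbon stands next to the aryl-bearing nitrogen: C5 with its methyl group in the one, C6 with its hydrogen in the other.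

The forecaster reasoned that the orientation would be decided by how electron density is matched between the two partners. It reasoned that the methyl group on C5 would push electron density toward C6 and that C6 would be the more nucleophilic carbon. The forecaster assumed that the main interaction would be donation from the alkene into the azide. It then mistakenly placed the largest accepting lobe of the azide on N3, though that lobe lies on the terminal nitrogen N8, and it expected the largest donating lobe of the alkene on C6. On that mistaken premise, the pairing should bring N3 to C6 and N8 to C5. The forecaster judged that N8 would also be the least hindered end to place on the methyl-bearing carbon C5. The forecaster expected that the methyl-bearing carbon at terminal nitrogen path would have the lower barrier.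

Barriers are counted from the separated molecules; unless something else is named they are given in electronic energy, in the gas phase, at ωB97M-V/def2-TZVP//B3LYP-D3(BJ)/def2-SVP. The blind forecast that the methyl-bearing carbon at terminal nitrogen path would have the lower barrier does not hold: the barrier in electronic energy above the separated molecules at ωB97M-V/def2-TZVP//B3LYP-D3(BJ)/def2-SVP in the gas phase on the methyl-bearing carbon at substituted nitrogen path, 15.0 kcal/mol, and that on the methyl-bearing carbon at terminal nitrogen path, 15.3 kcal/mol, are about the same.

The geometries of the two saddle points carry the comparison further. In each, the reacting atoms N3, N9, N8, C5 and C6 form a ring of five atoms. Start with the path that joins N3 to C5, where N8-C6 at the transition state of the methyl-bearing carbon at substituted nitrogen path, 2.18 Å, is shorter than N3-C5, 2.33 Å. The bond orders are of Wiberg's kind, in the IAO basis, at B3LYP-D3(BJ)/def2-SVP. For the two forming bonds of this path, N3-C5 stands at 21% of its change in bond order at the transition state of the methyl-bearing carbon at substituted nitrogen path, and N8-C6 stands at 28% of its change in bond order.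

The path that joins N3 to C6 has its own pair of distances: N3-C6 at the transition state of the methyl-bearing carbon at terminal nitrogen path, 2.26 Å, is longer than N8-C5, 2.22 Å. For its forming bonds, N3-C6 stands at 24% of its change in bond order at the transition state of the methyl-bearing carbon at terminal nitrogen path, and N8-C5 stands at 26% of its change in bond order. Taking these two bonds as a pair, N8-C5 and N3-C6 are about equally far along at the transition state of the methyl-bearing carbon at terminal nitrogen path. As for the position of the saddle points along the reaction, the transition state is early in both paths.

Set side by side, the barrier in electronic energy above the separated molecules at ωB97M-V/def2-TZVP//B3LYP-D3(BJ)/def2-SVP in the gas phase of the methyl-bearing carbon at terminal nitrogen path and that of the methyl-bearing carbon at substituted nitrogen path lie 0.3 kcal/mol apart, which counts as about the same. The methyl-bearing carbon at substituted nitrogen path and the methyl-bearing carbon at terminal nitrogen path lie too close to name a winner. On the product side, the reaction energy in electronic energy between the separate, relaxed molecules of the two sides at ωB97M-V/def2-TZVP//B3LYP-D3(BJ)/def2-SVP in the gas phase on the methyl-bearing carbon at terminal nitrogen path, -55.9 kcal/mol, is lower than that on the methyl-bearing carbon at substituted nitrogen path, -54.4 kcal/mol. One further comparison uses the energies from the geometry optimisations themselves: the barrier in electronic energy above the separated molecules at B3LYP-D3(BJ)/def2-SVP in the gas phase on the methyl-bearing carbon at substituted nitrogen path, 9.2 kcal/mol, and that on the methyl-bearing carbon at terminal nitrogen path, 9.8 kcal/mol, are about the same.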